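`[N-:9]=[N+:3]=[O:2].CC[CH:4]=[C:8](C)C>>CC[C@H:4]1[O:2][N:3]=[N:9][C:8]1(C)C`

`[N-:9]=[N+:3]=[O:2].COC[CH:4]=[C:8](C)C>>COC[C@@H:4]1[O:2][N:3]=[N:9][C:8]1(C)C`

As drawn, from left to right, either reaction is a 1,3-dipolar cycloaddition of nitrous oxide to an alkene.

The single change between the two structures is the group on C4: the ethyl member carries an ethyl group there, and the methoxymethyl member carries a methoxymethyl group, whose ether oxygen stands two bonds from C4. The partner in both members is nitrous oxide, the three-atom chain O2-N3-N9, drawn with a positive formal charge on N3 and a negative one on N9. The alkene is trisubstituted: C4 bears one hydrogen and the varied group, and C8 bears two methyl groups. Two bonds form in each reaction: O2-C4 joins the oxygen end of the chain to C4, and N9-C8 joins the terminal nitrogen to C8. No bond breaks as drawn; C4-C8 drops to a single bond, and O2-N3 drops to a single bond. The varied group therefore sits directly on an atom that gains a bond. Each product is a neutral five-membered ring, running O2, N3, N9, C8, C4, with a nitrogen-nitrogen double bond inside it. In that ring, C8 is bonded to both methyl groups, and C4 is a stereocentre bearing the ethyl or methoxymethyl group.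

The zero of both barriers is the separated molecules; at 1.0 kcal/mol or less a gap counts as too close to call; the kind of energy and the medium stay the same throughout: electronic energy, in the gas phase; the energies at both levels rest on the geometries optimised at B3LYP-D3(BJ)/def2-SVP. For the ethyl member the barrier at B3LYP-D3(BJ)/def2-SVP is 22.5 kcal/mol, for the methoxymethyl member it is 23.5 kcal/mol; with 1.0 kcal/mol between the two, the barriers are too close to call. At B3LYP-D3(BJ)/def2-TZVP the calculation gives 26.0 kcal/mol for the ethyl member and 27.5 kcal/mol for the methoxymethyl member: the two lie 1.5 kcal/mol apart, and the ethyl member has the lower barrier. Set against B3LYP-D3(BJ)/def2-SVP, B3LYP-D3(BJ)/def2-TZVP moves the ethyl member's barrier by +3.5 kcal/mol and the methoxymethyl member's by +4.0 kcal/mol; the methoxymethyl member's barrier less the ethyl member's makes a gap of +1.0 kcal/mol before the change and of +1.5 kcal/mol after, a move of 0.5 kcal/mol. Taking the counted pairs of the class together, 214 pairs of 201 reactions, 3.3 kcal/mol is the median size of a barrier's move and 0.2 kcal/mol that of a gap's; eight of ten gaps move by 0.5 kcal/mol or less; among the 120 pairs with a called gap at B3LYP-D3(BJ)/def2-SVP the order is the same at B3LYP-D3(BJ)/def2-TZVP for 111, the other way round for none and too close to call for 9; this pair is one of those counted. Should a further pair of this class come up, the gap at B3LYP-D3(BJ)/def2-TZVP is estimated as the gap at B3LYP-D3(BJ)/def2-SVP, plus or minus 0.5 kcal/mol in eight cases of ten; the barriers themselves move at least twice as far: 3.3 kcal/mol in the median against 0.2 kcal/mol; none of these numbers says how accurate either level is. This pair's own move of the gap, 0.5 kcal/mol, lies within the 0.5 kcal/mol that covers eight cases of ten; too close to call at B3LYP-D3(BJ)/def2-SVP, the pair's order is called at B3LYP-D3(BJ)/def2-TZVP: the ethyl member has the lower barrier.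

How often such an estimate holds was counted on some computed cases of the class; for further cases it may hold less often.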